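What happens to the bonds in `CS[C@H]1[C@H](C)[C@@H:4]2[CH:6]=[CH:1][C@H:2]1[C:5](=O)[O:3]2>>O=[C:5]=[O:3].CS[C@H]1[C@H](C)[CH:4]=[CH:6][CH:1]=[CH:2]1`, and how far can a barrier for a step of this kind be carried over to the next one?

Let us start with the neighbours of the reacting atoms in `CS[C@H]1[C@H](C)[C@@H:4]2[CH:6]=[CH:1][C@H:2]1[C:5](=O)[O:3]2`. C2 is bonded to a ring carbon bearing a methylthio group, and C4 to a ring carbon bearing a methyl group; those two substituted carbons are bonded to each other. As drawn, from left to right, this step is a retro-Diels-Alder loss of carbon dioxide from the bicyclic adduct of a 2-pyrone and an alkene. C2 and C4 each bear one hydrogen, as do C1 and C6, the two carbons of the ring double bond. C5 carries the carbonyl oxygen and is bonded to O3, so the ester group spans C2 and C4 as a bridge of two atoms.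

Two bonds break: C2-C5 and C4-O3. The bridge leaves as `O=[C:5]=[O:3]`, in which O3-C5 rises to a double bond. In `CS[C@@H]1[CH:2]=[CH:1][CH:6]=[CH:4][C@H]1C`, C2-C1 and C6-C4 each rise to a double bond, and C1-C6 drops to a single bond.

The geometries come from B3LYP-D3(BJ)/def2-SVP; the barriers, electronic energies in the gas phase, count from the reactant at its lowest located minimum. At B3LYP/def2-SVP this step's barrier is 32.3 kcal/mol, at B3LYP-D3(BJ)/def2-SVP 32.2 kcal/mol: a move by -0.1 kcal/mol. The 244 steps of its class computed alike show -0.3 kcal/mol in the median for that change, eight of ten between -0.7 kcal/mol and +0.2 kcal/mol: this step lies inside that span. A small median move, -0.3 kcal/mol: the allowance is what to mind; what carries over to a next step computed alike is the barrier at B3LYP/def2-SVP plus the class's median, with an allowance of 0.5 kcal/mol, as an estimate of the barrier at B3LYP-D3(BJ)/def2-SVP: eight of ten or more of the counted steps lay inside. This step's own barriers, 32.3 kcal/mol at B3LYP/def2-SVP and 32.2 kcal/mol at B3LYP-D3(BJ)/def2-SVP, differ by 0.1 kcal/mol; the sum with the median, 32.0 kcal/mol, is 0.2 kcal/mol off, within the allowance; for this one step adding the median widens the miss. None of the 244 steps counted is this step.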